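`CC[C:7]#[N+:4][CH2-:5].CC(C)[C:1]#[CH:8]`

Let us look first at what sits on the reacting atoms. In one molecule, C7 carries an ethyl group and is triply bonded to N4. N4 bears the positive formal charge and is bonded to the methylene end C5, which bears the negative one. In the other molecule, C1 carries an isopropyl group and is triply bonded to C8, which holds one hydrogen. On the board, the step reads `CC[C:7]#[N+:4][CH2-:5].CC(C)[C:1]#[CH:8]>>CC[C:7]1=[N:4][CH2:5][CH:8]=[C:1]1C(C)C`. The step drawn here, read from left to right, is a 1,3-dipolar cycloaddition of a nitrile ylide to an alkyne. Two bonds form, C7-C1 and C5-C8. The product holds a five-membered ring.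

The forecaster judged this dipole to be among the most reactive kinds. The forecaster reasoned that the filled orbital on C5 would donate into the empty orbital of the alkyne. The isopropyl group on C1 should add a small cost to the barrier, and the ethyl group on C7 should matter little. The forecaster argued that two pi bonds would be traded for two carbon-carbon sigma bonds. It reasoned that the charge separation of the dipole would be relieved in the neutral product. The forecaster expected a strongly negative reaction energy.

Now we need numbers. Here the level is ωB97M-V/def2-TZVP//B3LYP-D3(BJ)/def2-SVP in the gas phase, energies are told in electronic energy and a barrier is measured from the separated molecules, save where something else is named. The calculation finds a barrier that comes to 8.2 kcal/mol above the separated molecules, in electronic energy at ωB97M-V/def2-TZVP//B3LYP-D3(BJ)/def2-SVP in the gas phase. On the height of the saddle point, the blind forecast of 7.0 kcal/mol for the barrier in electronic energy above the separated molecules at ωB97M-V/def2-TZVP//B3LYP-D3(BJ)/def2-SVP in the gas phase turned out 1.2 kcal/mol too low, which counts as a hit.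

We now walk through the kinds of energy for this one saddle point. Zero-point energy is the vibrational energy that a molecule keeps even in its lowest vibrational state. Next on the board comes a barrier that comes to 8.9 kcal/mol above the separated molecules, in electronic energy with zero-point energy at ωB97M-V/def2-TZVP//B3LYP-D3(BJ)/def2-SVP in the gas phase. Enthalpy brings us to a barrier that comes to 8.6 kcal/mol above the separated molecules, in enthalpy at ωB97M-V/def2-TZVP//B3LYP-D3(BJ)/def2-SVP in the gas phase. Free energy is the next kind, and we write down a barrier that comes to 20.7 kcal/mol above the separated molecules, in free energy (harmonic, 1 atm) at ωB97M-V/def2-TZVP//B3LYP-D3(BJ)/def2-SVP in the gas phase. Treating the low modes after Grimme, we have a barrier that comes to 21.6 kcal/mol above the separated molecules, in free energy (low modes after Grimme, 1 atm) at ωB97M-V/def2-TZVP//B3LYP-D3(BJ)/def2-SVP in the gas phase. The other standard state gives a barrier that comes to 18.8 kcal/mol above the separated molecules, in free energy (harmonic, 1 M) at ωB97M-V/def2-TZVP//B3LYP-D3(BJ)/def2-SVP in the gas phase. With the low modes after Grimme on that standard state, we arrive at a barrier that comes to 19.7 kcal/mol above the separated molecules, in free energy (low modes after Grimme, 1 M) at ωB97M-V/def2-TZVP//B3LYP-D3(BJ)/def2-SVP in the gas phase.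

Now we keep the geometries and change the level. One set of structures, the saddle point and the minima on both sides as optimised at B3LYP-D3(BJ)/def2-SVP, gives a barrier in electronic energy above the separated molecules in the gas phase of 5.8 kcal/mol at B3LYP-D3(BJ)/def2-SVP, 7.4 kcal/mol at B3LYP-D3(BJ)/def2-TZVP, 7.9 kcal/mol at M06-2X/6-311+G(d,p), 6.3 kcal/mol at M06-2X/6-31G(d) and 8.2 kcal/mol at ωB97M-V/def2-TZVP. Let us take these one at a time. With B3LYP-D3(BJ)/def2-SVP as the reference, B3LYP-D3(BJ)/def2-TZVP//B3LYP-D3(BJ)/def2-SVP gives a barrier, counted from the separated molecules, that is 1.6 kcal/mol higher, in electronic energy in the gas phase. Then, with B3LYP-D3(BJ)/def2-SVP as the reference, M06-2X/6-311+G(d,p)//B3LYP-D3(BJ)/def2-SVP gives a barrier, counted from the separated molecules, that is 2.1 kcal/mol higher, in electronic energy in the gas phase. Finally, with B3LYP-D3(BJ)/def2-SVP as the reference, M06-2X/6-31G(d)//B3LYP-D3(BJ)/def2-SVP moves the barrier, counted from the separated molecules, by no more than 0.5 kcal/mol, in electronic energy in the gas phase: the two values count as about the same.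

Where does the step lead? The path ends with a reaction energy of -91.3 kcal/mol between the minima at the two ends of the path, in electronic energy at ωB97M-V/def2-TZVP//B3LYP-D3(BJ)/def2-SVP in the gas phase. We also note a reaction energy of -87.0 kcal/mol between the minima at the two ends of the path, in electronic energy at B3LYP-D3(BJ)/def2-SVP in the gas phase. The calculation adds a reaction energy of -95.9 kcal/mol between the separate, relaxed molecules of the two sides, in electronic energy at ωB97M-V/def2-TZVP//B3LYP-D3(BJ)/def2-SVP in the gas phase. The blind forecast of -68.0 kcal/mol for the reaction energy in electronic energy between the separate, relaxed molecules of the two sides at ωB97M-V/def2-TZVP//B3LYP-D3(BJ)/def2-SVP in the gas phase turned out 27.9 kcal/mol too high.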